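How high is the barrier of this step, and how far have its bonds changed at the transition state: `[C:11](C)([CH:8]=[CH2:5])(C)[O:3][c:9]1[cH:1][cH:2][c:6]2c([c:4]1[C@@]1(O)c3ccc(cc3NC1=O)C(F)(F)F)cccc2>>C[C:11](=[CH:8][CH2:5][C@@H:1]1[C:9]([C:4]([C@@]2(O)c3c(NC2=O)cc(cc3)C(F)(F)F)=c2cccc[c:6]2=[CH:2]1)=[O:3])C`?

Seeing these structures, the forecaster thought of a single concerted shift. In kind, the step is the Claisen rearrangement of an allyl aryl ether. Let us read the drawing carefully. The ether oxygen O3 sits on C9 of a naphthalene, and C9 has the ring carbons C1 and C4 as neighbours. C1 carries a hydrogen. On its other side O3 is bonded to C11, which bears two methyl groups and the alkene carbons C8 and C5. In the drawn product C5-C1 is a new bond and C11-O3 is lost. O3-C9 becomes double, and so does C8-C11, while C5-C8 turns into a single bond.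

Now for the energy. The forecaster reasoned that the two methyl groups on C11 should weaken the breaking bond. It expected them to stabilize the partial positive charge on that carbon and so lower the barrier. The forecaster argued that attack at C1 would be the unfavourable direction on a naphthalene. The product was expected to disturb both rings, and the forecaster judged the step strongly endothermic. It reasoned that part of that penalty should appear at the transition state and raise the barrier. The forecaster concluded that the net barrier should lie close to that of a simple parent ether.

For the geometry, the forecaster pictured a dissociative transition state. It reasoned that the tertiary centre should let C11-O3 stretch far. It expected the high product energy to push the transition state toward the product, so the forming bond should be reasonably advanced. The forecaster also thought that weak bonding across the ring should keep C5-C1 long.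

Now we can turn to the calculation. The origin of the energies and structures is OrbMol v2 (a neural network potential). The scale is gas-phase electronic energy, from the starting minimum. For this step the calculation finds a barrier of 38.7 kcal/mol. The blind forecast of 36.0 kcal/mol for the barrier came out 2.7 kcal/mol too low. Comparing the two sides of the step, it gives a reaction energy of 18.3 kcal/mol between the two end minima. The path was followed from one starting conformer.

Next, let us look inside the transition state, bond by bond. GFN2-xTB yielded the Wiberg bond orders. The two bonds that form and break show a bond order of 0.33 for C5-C1 in the transition state and a bond order of 0.20 for C11-O3. Around the former ether carbon C9, the optimised structure has a bond order of 1.45 for O3-C9 and a bond order of 1.23 for C9-C4. In the chain of C5, C8 and C11 there are a bond order of 1.43 for C8-C11 and a bond order of 1.46 for C5-C8. Beyond C1, in the ring, stand a bond order of 1.35 for C1-C2 and a bond order of 1.40 for C2-C6.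

Finally, the lengths. The reactant has a C11-O3 separation of 1.46 Å at the reactant end of the path, and the transition state has C11-O3 of length 2.25 Å at the saddle point. The guess of 2.45 Å for C11-O3 ended up 0.20 Å too long. For the new bond, the product has C5-C1 of length 1.57 Å at the product end of the path, and the transition state has a C5-C1 length of 2.16 Å at the transition state. The forecast of 2.25 Å for C5-C1 ended up 0.09 Å too long. The potential was fitted to ωB97M-V/def2-TZVPD. To match DFT on like steps, the energy of the saddle point was lowered by three tenths of a kcal/mol.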